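`c1(-c2sc3c([nH][c:8](nc3c2)[C@@H:7]2[CH2:6][CH2:3][CH2:1][CH2:2][NH:5]2)=O)c(C)n[nH]c1`

A piperidine ring is joined through C7 to C8 of a pyrimidinone, which is fused to a thiophene; that thiophene carries a methyl-bearing pyrazole through a single bond between the rings. The structure is this: `c1(-c2sc3c([nH][c:8](nc3c2)[C@@H:7]2[CH2:6][CH2:3][CH2:1][CH2:2][NH:5]2)=O)c(C)n[nH]c1`

The motion is a piperidine ring moving out of its chair. The moving part runs along C7, C6, C3, C1, C2 and N5, the carbons and nitrogen of that ring. Behind both energies and geometries stands OrbMol v2, a neural network potential. In the chair, C8 on C7 is equatorial and H5 on N5 is equatorial. The two minima are a chair and a twist-boat.

The forecaster took the ring itself as the core of the motion and treated it as a slightly softer cyclohexane, its carbon–nitrogen bonds being shorter and its nitrogen carrying less hydrogen crowding. Leaving the chair meant passing through a half-chair-like geometry with several torsions eclipsed, and that passage was taken to set the barrier. The flat heteroaromatic group on C7 was judged the only real perturbation: it suffered little in the chair, and in the twist-boat it could take a pseudo-equatorial site, with some added gauche contact with C6 nudging the end point up. Against this, the ring hydrogen on the pyrimidinone nitrogen was thought to lean toward the lone pair on N5 in the starting chair, a weak contact that the twisting ring might partly keep by rotating the substituent, leaving a small net effect. H5 was dismissed as adding almost nothing, and the thiophene, pyrazole and methyl group as spectators. The forecaster therefore committed to a barrier near that of the parent ring, with the twist-boat lying partway up it.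

The zero is the first minimum, with gas-phase electronic energy, save where noted. The calculation finds a 9.3 kcal/mol barrier in electronic energy. One starting conformer underlies the barrier. For the barrier in electronic energy the guess came to 10.8 kcal/mol, 1.5 kcal/mol too high. The end lies 4.6 kcal/mol above the start in electronic energy. The guess for end minus start in electronic energy, 6.0 kcal/mol, came out 1.4 kcal/mol too high. The potential was built to copy ωB97M-V with def2-TZVPD. The same profile carries a barrier of 4.7 kcal/mol in electronic energy for the way back. The step also has a barrier of 9.1 kcal/mol in free energy at 298 K, Grimme's treatment of low modes. In free energy at 298 K the end lies at 4.5 kcal/mol against the start. The geometry of the ring can be followed along the path. At the saddle point the ring's puckering amplitude comes to 0.57 Å; it is 0.58 Å in the chair and 0.75 Å in the twist-boat. At the transition state the sum of the three bond angles at N5 comes to 343°; it is about 330° in the chair and about 335° in the twist-boat. Outside the ring, the group joined through C8-C7 turns as well. The inverted chair lies beyond this step and was left out.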